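`COC(=O)C[C:1]#[N+:4][S-:7].[CH2:3]=[CH2:2]>>COC(=O)C[C:1]1=[N:4][S:7][CH2:2][CH2:3]1`

`Fc1ccccc1[C:1]#[N+:4][S-:7].[CH2:3]=[CH2:2]>>Fc1ccccc1[C:1]1=[N:4][S:7][CH2:2][CH2:3]1`

One class holds both reactions shown: taken from left to right as drawn, either one is a 1,3-dipolar cycloaddition of a nitrile sulfide to an alkene.

One group is swapped between the two drawings: the (methoxycarbonyl)methyl member has a (methoxycarbonyl)methyl group where the 2-fluorophenyl member has a 2-fluorophenyl group. On the left-hand side of each reaction stand two separate molecules. One is the nitrile sulfide, with C1 triply bonded to N4, a positive charge on N4 and a negative charge on S7. The other is ethene, with C2 and C3 joined by a double bond. On the right-hand side stands one molecule, with a five-membered ring and no formal charges. Its ring runs from C1 through N4, S7, C2 and C3 back to C1. In both members two bonds form: C1-C3 and S7-C2. C3-C2 drops to a single bond, and C1-N4 is drawn double on the right-hand side. The changed group stands on C1 on both sides of each reaction, directly on an atom whose bonds change. On the right-hand side, that atom is a ring atom. In the (methoxycarbonyl)methyl member, the ester group lies one carbon further off. In the 2-fluorophenyl member, the fluorine lies on the benzene ring, further off as well.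

Neither the level nor the medium changes: each number is a reaction energy at B3LYP-D3(BJ)/def2-SVP in the gas phase; neither kind of energy has structures of its own: structures and harmonic frequencies are those of B3LYP-D3(BJ)/def2-SVP; a difference of 1.0 kcal/mol or less is too close to call; above that, the lower reaction energy is the more negative or less positive one; either member's reaction energy is a difference between the separate, relaxed molecules of the two sides: right-hand side less left-hand side; the conditions behind a free energy are an ideal gas at 1 atm for each molecule, and 298.15 K; a product that is one molecule has less free motion than the two reactants had, and only the free energy counts that loss of entropy.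

Taken in electronic energy, the reaction energy is -49.0 kcal/mol in the (methoxycarbonyl)methyl member's case and -46.3 kcal/mol in the 2-fluorophenyl member's; the difference comes to 2.7 kcal/mol, and the lower value belongs to the (methoxycarbonyl)methyl member.

The (methoxycarbonyl)methyl member has a reaction energy of -32.9 kcal/mol in free energy, the 2-fluorophenyl member one of -30.1 kcal/mol; the (methoxycarbonyl)methyl member's reaction energy is the lower of the two, by 2.8 kcal/mol.

Subtracting the (methoxycarbonyl)methyl member's reaction energy from the 2-fluorophenyl member's gives the energy of a formal exchange: the 2-fluorophenyl member's reaction forwards, the (methoxycarbonyl)methyl member's backwards.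

The (methoxycarbonyl)methyl member's reaction energy shifts by +16.1 kcal/mol between electronic energy and free energy; the 2-fluorophenyl member's shifts by +16.2 kcal/mol; with its sign, the difference is +2.7 kcal/mol before and +2.8 kcal/mol after the change, 0.1 kcal/mol apart.

In this class, where 1,131 pairs of 621 reactions are counted, a pair's difference changes by a median of 0.7 kcal/mol, against 17.4 kcal/mol for a reaction energy alone, both as sizes; in eight pairs out of ten the change is 1.4 kcal/mol or less; for the 879 pairs that can be ranked in electronic energy, the ranking in free energy is the same in 802, reversed in none and too close to call in 77; that count includes this pair.

If a further pair from the class is to be judged, take the difference in free energy to be its value in electronic energy: within 1.4 kcal/mol of that value eight times out of ten; of the 879 ranked pairs the ranking survives in 802; single reaction energies are shifted at least twice as much, 17.4 kcal/mol against 0.7 kcal/mol in the median; the counts compare one setting with the other and give no verdict on the harmonic treatment.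

The rule, applied to this pair, misses by 0.1 kcal/mol, within the 1.4 kcal/mol allowed; the ranking is the same both times: the (methoxycarbonyl)methyl member lies lower in electronic energy and in free energy.

How often such an estimate holds was counted on some computed cases of the class; for further cases it may hold less often.

B3LYP-D3(BJ)/def2-SVP puts the electronic reaction energies too high: on the same geometries ωB97M-V/def2-TZVP gives -56.0 kcal/mol for the (methoxycarbonyl)methyl member and -53.8 kcal/mol for the 2-fluorophenyl member.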